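Which number is the barrier of this step, when I keep finding several for the same saddle point?

Start with the bonds in `C/[CH:6]=[N+:1]1\CCC(=O)[N-:2]1.C/[CH:7]=[N:8]/C>>C[C@@H:6]1[N:1]2CCC(=O)[N:2]2[N:8](C)[C@H:7]1C`: C6-C7 forms and N2-N8 forms. C6-N1 drops to a single bond and C7-N8 drops to a single bond. Now read the left side slowly. N1 carries the formal positive charge, and N2, bonded to it, carries the formal negative charge. C6, C7 and N8 each bear a methyl group. The starting dipole holds one five-membered ring, and the product holds two five-membered rings that share a bond.

The step drawn here, read from left to right, is a 1,3-dipolar cycloaddition of an azomethine imine to an imine. This way round is one of two ways in which these two partners could add; calculation alone does not settle which way such partners take in an experiment.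

Between those two ends lies the saddle point, here the exo one. A barrier is a difference: the energy of that saddle point minus the energy of a chosen start. The structure is one thing, and the figure attached to it is another, so the conditions have to travel with the figure. How high is the saddle point? How far does the figure move when the method changes? And when the medium changes?

Let us fix the conditions before any figure: energies are given in electronic energy at ωB97M-V/def2-TZVP//B3LYP-D3(BJ)/def2-SVP in the gas phase and a barrier is counted from the separated molecules, unless something else is named. On that footing, the step has a barrier of 24.8 kcal/mol in electronic energy above the separated molecules at ωB97M-V/def2-TZVP//B3LYP-D3(BJ)/def2-SVP in the gas phase.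

Next comes the method, with the structures left as they are: the barrier in electronic energy above the separated molecules in the gas phase, always with the saddle point and the minima on both sides as optimised at B3LYP-D3(BJ)/def2-SVP, comes to 19.0 kcal/mol at B3LYP-D3(BJ)/def2-SVP, 24.5 kcal/mol at B3LYP-D3(BJ)/def2-TZVP, 21.6 kcal/mol at PBE0-D3(BJ)/def2-TZVP and 24.8 kcal/mol at ωB97M-V/def2-TZVP. Take the shifts one at a time, each read against the method that produced the geometries. Set against B3LYP-D3(BJ)/def2-SVP, B3LYP-D3(BJ)/def2-TZVP//B3LYP-D3(BJ)/def2-SVP raises the barrier, counted from the separated molecules, by 5.5 kcal/mol; both barriers are in electronic energy in the gas phase. In the same way, set against B3LYP-D3(BJ)/def2-SVP, PBE0-D3(BJ)/def2-TZVP//B3LYP-D3(BJ)/def2-SVP raises the barrier, counted from the separated molecules, by 2.6 kcal/mol; both barriers are in electronic energy in the gas phase.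

Last comes the medium, where the calculation treats two solvents, each with two continuum models. For the first solvent, at B3LYP-D3(BJ)/def2-SVP, in electronic energy, a conductor-like polarizable continuum model of acetonitrile in place of the gas phase raises the barrier, counted from the separated molecules, by 3.8 kcal/mol. With its second model, at B3LYP-D3(BJ)/def2-SVP, in electronic energy, the SMD (solvation model based on density) continuum model of acetonitrile in place of the gas phase raises the barrier, counted from the separated molecules, by 3.3 kcal/mol. Turning to the other solvent, at B3LYP-D3(BJ)/def2-SVP, in electronic energy, a conductor-like polarizable continuum model of toluene in place of the gas phase raises the barrier, counted from the separated molecules, by 2.1 kcal/mol. With its second model, at B3LYP-D3(BJ)/def2-SVP, in electronic energy, the SMD (solvation model based on density) continuum model of toluene in place of the gas phase raises the barrier, counted from the separated molecules, by 2.5 kcal/mol.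

So whenever you quote this barrier, quote its conditions in the same breath. One question remains: where does the step lead?

The path ends with a reaction energy that comes to -2.3 kcal/mol in electronic energy between the minima at the two ends of the path at ωB97M-V/def2-TZVP//B3LYP-D3(BJ)/def2-SVP in the gas phase. The geometry's own method gives a reaction energy that comes to 1.2 kcal/mol in electronic energy between the minima at the two ends of the path at B3LYP-D3(BJ)/def2-SVP in the gas phase.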